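Start with what is drawn. The first partner is ethylene, `[CH2:3]=[CH2:5]`, two methylene ends labelled C3 and C5 and nothing else on them. The second is `[H]/N=[C:7](/N)[C:6](=O)CC`. Its reacting atoms are neighbours. C6 is a ketone carbon that carries the oxygen and an ethyl group. C7 is the carbon next to it, doubly bonded to one nitrogen and singly bonded to an amino group. In the product, `[H]/N=[C:7](/N)[CH2:3][CH2:5][C:6](=O)CC`, the two carbons of ethylene stand between them. To get there, C5-C6 forms, C3-C7 forms and C6-C7 breaks, while C5-C3 drops to a single bond. The reacting atoms C3, C5, C6 and C7 make a ring of four atoms at the transition state.

What would one make of this without a computer? The forecaster reasoned that a four-centre reshuffling of this kind is an awkward thermal process and should be costly. It thought that the nitrogens polarise C7, and it expected the alkene to go for that carbon. The forecaster argued that C6-C7 would then stretch as C3 binds, and that C5 would reach the ketone carbon only afterwards. C6-C7 was therefore expected to change before C5-C6. The forecaster pictured a single saddle point with a path in two stages, addition with cleavage and then capture of the acyl carbon. It judged that the transition state would be central.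

Now the path itself, and two conventions to begin with. For the bonds, by bond order is meant the Wiberg bond order in the IAO basis, by charge the IAO charge. For the energies, what follows is electronic energy at B3LYP-D3(BJ)/def2-SVP in the gas phase wherever nothing else is named, with each barrier counted from the complex of the two partners.

The place to look is close to the top of the climb, where all three forming or breaking bonds of the four-atom ring can be inspected side by side: at 49% of the stretch of the path in which the bonds change the electronic energy at B3LYP-D3(BJ)/def2-SVP in the gas phase is 64.2 kcal/mol above the complex of the two partners, with C5-C6 at 1.73 Å (bond order 0.63), C3-C7 at 2.21 Å (0.23), C6-C7 at 1.85 Å (0.56). The top itself comes out as a 64.3 kcal/mol barrier in electronic energy above the complex of the two partners at B3LYP-D3(BJ)/def2-SVP in the gas phase. A single-point check on the same geometry gives a 66.3 kcal/mol barrier in electronic energy above the complex of the two partners at ωB97M-V/def2-TZVP//B3LYP-D3(BJ)/def2-SVP in the gas phase. On the height, the blind forecast of 58.0 kcal/mol for the barrier in electronic energy above the complex of the two partners at B3LYP-D3(BJ)/def2-SVP in the gas phase was 6.3 kcal/mol too low. As for where the top stands, the blind forecast that the transition state would be central holds: judged by how far the bond changes have come, the transition state is central.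

Which of the two new bonds to ethylene moves ahead of the other? Along the path C5-C6 changes before C3-C7. The forecast that C3 would bind C7 before C5 reached the ketone carbon does not hold. The old bond against the new one at the ketone carbon is a separate matter: the blind forecast that C6-C7 would change before C5-C6 along the path has the numbers leaning against it, since the bond orders near the top put C5-C6 ahead, though the lead is not wide enough on every measure for a firm call. The forecast that the path would run in two stages does not hold: along the path the bonds change in one stage.

What remains is the product end of the stretch. There the thing to check is how the amidine carbon stands toward its new neighbour C3 and toward its old neighbour C6: at 96% of the stretch of the path in which the bonds change the electronic energy at B3LYP-D3(BJ)/def2-SVP in the gas phase is 13.6 kcal/mol above the complex of the two partners, with C5-C6 at 1.51 Å (bond order 0.96), C3-C7 at 1.78 Å (0.86), C6-C7 at 2.32 Å (0.05).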